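`O=C[c:8]1nc[cH:1][n:5][n:2]1.CC(C)(C=O)[C:9]#[CH:3]`

Start with what sits on the reacting atoms: a formyl group on C8 of the ring, a single hydrogen on C1, a single hydrogen on C3 of the alkyne, and on C9 a carbon carrying two methyl groups and a second formyl group: `O=C[c:8]1nc[cH:1][n:5][n:2]1.CC(C)(C=O)[C:9]#[CH:3]>>CC(C)(C=O)[c:9]1[cH:1]cn[c:8](C=O)[cH:3]1.[N:5]#[N:2]`. The step drawn here, read from left to right, is a Diels-Alder reaction of a triazine or pyridazine with an alkyne in which dinitrogen leaves in the same kinetic step. From the saddle point the path followed at this level leads down to the aromatic ring and dinitrogen and passes the bicyclic adduct's geometry without stopping at a minimum. The first partner, `O=C[c:8]1nc[cH:1][n:5][n:2]1`, is a six-membered ring of three nitrogens and three carbons. N2 and N5 are neighbours in that ring. C8 stands between N2 and the third nitrogen, and C1 is bonded to N5 and to the one ring carbon that has no label. The second partner, `[CH:3]#[C:9]C(C)(C)C=O`, is a terminal alkyne, with C3 and C9 joined by a triple bond. On the product side stand two molecules. The first, `CC(C)(C=O)[c:9]1[cH:1]cn[c:8](C=O)[cH:3]1`, is a pyridine, a six-membered ring with one nitrogen and five carbons. Of its six ring atoms, four come from the triazine and two from the alkyne. The second, `[N:5]#[N:2]`, is dinitrogen, made up of N5 and N2, and N2-N5 is its triple bond. Two bonds form, C8-C3 and C1-C9, and two bonds break, C8-N2 and N5-C1. C3-C9 is a ring bond of the pyridine. In that ring the formyl group on C8 stands next to the ring nitrogen, and C3 lies between C8 and C9. The two levels differ in how the energy is computed, not in the structures: the geometries are those of B3LYP-D3(BJ)/def2-SVP; the energies are electronic, in the gas phase; each reaction energy is taken between the separate, relaxed molecules of the two sides. For this step the calculation gives a reaction energy of -100.3 kcal/mol at B3LYP/def2-SVP and of -105.1 kcal/mol at B3LYP-D3(BJ)/def2-SVP; that is a shift of -4.8 kcal/mol. Within the class, over 296 counted steps, the median shift is -4.1 kcal/mol, with eight of ten between -5.8 kcal/mol and -3.1 kcal/mol; among those counted, this step lies inside that span. On a further step of the class, take 4.1 kcal/mol off its reaction energy at B3LYP/def2-SVP to estimate the one at B3LYP-D3(BJ)/def2-SVP, allowing 1.7 kcal/mol, as far as that span reaches from the median; the margin tells how well the one level can stand in for the other in this class, not how accurate either is. This step by the rule: -100.3 kcal/mol less 4.1 kcal/mol comes to -104.4 kcal/mol, where B3LYP-D3(BJ)/def2-SVP gives -105.1 kcal/mol, 0.7 kcal/mol away, inside the margin; if the 4.1 kcal/mol is left out, the gap comes to 4.8 kcal/mol.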